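Start with the groups on the reacting atoms, as you can read them in `[CH2:8]=[CH:4][CH:7]=[CH2:6].C/[CH:1]=[CH:9]/C=O>>C[C@H:1]1[CH2:8][CH:4]=[CH:7][CH2:6][C@@H:9]1C=O`: a methyl group sits on C1 and an aldehyde group on C9, while C8, C4, C7 and C6 carry hydrogens alone. The step drawn here, read from left to right, is a Diels-Alder reaction.

What are the two molecules? The diene `[CH2:8]=[CH:4][CH:7]=[CH2:6]` is a chain of four carbons with two double bonds, C8-C4 and C7-C6, joined through the single bond C4-C7. Its two ends, C8 and C6, are methylene ends. The partner `C/[CH:1]=[CH:9]/C=O` is an aldehyde with one carbon-carbon double bond, C1-C9, drawn trans: the methyl group and the aldehyde group stand on opposite sides of that double bond.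

Which atoms pair up? Two bonds form, C8-C1 and C6-C9. So one methylene end attaches to the carbon with the methyl group, and the other attaches to the carbon with the aldehyde group. What happens to the old double bonds? C8-C4, C7-C6 and C1-C9 each drops to a single bond, and C4-C7 rises to a double bond. At the saddle point the reacting atoms form a ring of six atoms, and the transition state is endo, with the aldehyde's carbonyl group s-cis to the reacting double bond beside it.

And what do you get? The product `C[C@H:1]1[CH2:8][CH:4]=[CH:7][CH2:6][C@@H:9]1C=O` has a new ring of six carbons with its one double bond at C4-C7. C1 now bears the methyl group and C9 the aldehyde group, and each of these two atoms is a stereocentre as drawn.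

Geometries from B3LYP-D3(BJ)/def2-SVP; on them electronic energies in the gas phase, barriers from the separated molecules. This step's barrier reads 12.5 kcal/mol at B3LYP-D3(BJ)/def2-SVP and 19.2 kcal/mol at ωB97M-V/def2-TZVP, a move by +6.7 kcal/mol. The 3,831 steps of its class computed alike show +6.7 kcal/mol in the median for that change, eight of ten between +4.2 kcal/mol and +8.0 kcal/mol: this step lies inside that span. The barrier at B3LYP-D3(BJ)/def2-SVP with the class's median added came within 2.5 kcal/mol of the barrier at ωB97M-V/def2-TZVP in eight of ten or more of these steps: allow for as much on a next step of the class. Held against this step: the sum, 19.2 kcal/mol, lies 0.0 kcal/mol from the barrier at ωB97M-V/def2-TZVP, 19.2 kcal/mol: inside the allowance.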